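Which bonds have to be made and broken in `C[C:8]#[N+:5][N-:3]/[C:9](C)=[C:1](/C1CCC1)[CH3:2]>>C/[CH:8]=[N:5]/[N:3]=[C:9](/C)[C:1](C1CCC1)=[CH2:2]`?

The bond to make is H2-C8, and the bond to break is H2-C2. The step drawn here, read from left to right, is a [1,6] shift of hydrogen from a methyl group, cis to the dipole on the far carbon of the vinyl group, to the nitrile carbon of an N-vinyl nitrile imine, giving an azine. This shift is one of two rival steps of this nitrile imine, and this calculation does not show it to beat the other, ring closure to a 4H-pyrazole.

Take the left side atom by atom. It is a nitrile imine. C8 carries a methyl group and a triple bond to N5, and N5 bears the formal positive charge. A single bond joins N5 to N3, which bears the formal negative charge. N3 is bonded to C9, and C9 carries a methyl group and a double bond to C1. C1 carries a cyclobutyl group and C2, a methyl carbon with three hydrogens, H2 among them. Of the six atoms in the chain C8, N5, N3, C9, C1, C2, only the end carbon C2 carries hydrogen on this side.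

The right side is an azine. H2 passes from C2 to C8, and both ends of the chain now carry hydrogen: C8 holds the former H2 beside its methyl group, and C2 keeps two hydrogens as a methylene end. N5-C8 is drawn double on this side. C2-C1 rises to a double bond. C1-C9 drops to a single bond. C9-N3 rises to a double bond, and the two formal charges of the left side are gone.

All energies are electronic energies in the gas phase; reaction energies are differences between the reactant and the product, each at its lowest located minimum; the two levels differ in how the energy is computed, not in the structures: the geometries are those of B3LYP-D3(BJ)/def2-SVP. From B3LYP-D3(BJ)/def2-SVP to ωB97M-V/def2-TZVP this step's reaction energy goes from -21.2 kcal/mol to -28.8 kcal/mol; the shift is -7.6 kcal/mol. Among the 99 steps counted for this class, the shift has a median of -7.2 kcal/mol, eight of ten from -8.6 kcal/mol to -5.9 kcal/mol; this step, one of those counted, lies inside that span. For a further step in this class, take 7.2 kcal/mol off its reaction energy at B3LYP-D3(BJ)/def2-SVP to estimate the one at ωB97M-V/def2-TZVP, with a margin of 1.4 kcal/mol, as far as that span reaches from the median; it is the shift's spread that the margin measures: how near either level comes to the true value is another matter. Worked on this step, -21.2 kcal/mol less 7.2 kcal/mol makes -28.4 kcal/mol; at ωB97M-V/def2-TZVP the calculation gives -28.8 kcal/mol, 0.4 kcal/mol away, inside the margin; taken over unchanged, the value at B3LYP-D3(BJ)/def2-SVP would lie 7.6 kcal/mol from the one at ωB97M-V/def2-TZVP.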